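Let me read the drawing. Here is the step: `O=C1CC/[N+:5](=[CH:2]/C2CC2)[N-:8]1.N#CC[N:4]=[CH2:9]>>N#CC[N:4]1[C@H:2](C2CC2)[N:5]2CCC(=O)[N:8]2[CH2:9]1`. The first molecule holds a five-membered ring with a carbonyl carbon and two methylene carbons in it. N5 and N8 stand in that ring, bonded to each other. N5 has the positive charge, N8 has the negative charge, and N8 is bonded to the carbonyl carbon. Outside the ring, C2 is double-bonded to N5 and carries a hydrogen and a cyclopropyl group. In the second molecule, N4 carries a cyanomethyl group, and C9 is a methylene end, double-bonded to N4.

As drawn, from left to right, this step is a 1,3-dipolar cycloaddition of an azomethine imine to an imine.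

Two bonds form: C2-N4 and N8-C9. C2-N5 drops to a single bond. N4-C9 drops to a single bond. The product therefore has a new ring of N4, C2, N5, N8 and C9. The saddle point has the endo shape. It and the minima on both sides were optimised at B3LYP-D3(BJ)/def2-SVP, and every other level is a single point on those geometries.

Now I have my questions. How high is this saddle point? How far does that number differ from level to level? What does each level give for the reaction energy?

What follows is electronic energy at B3LYP-D3(BJ)/def2-SVP in the gas phase, with each barrier counted from the separated molecules, wherever nothing else is named.

I start with the geometry's own level, where the calculation finds a barrier of 3.3 kcal/mol at B3LYP-D3(BJ)/def2-SVP in the gas phase, in electronic energy, above the separated molecules. Now the single points, one functional name after another. The first one gives the step a barrier of 13.4 kcal/mol at B3LYP/6-31G(d)//B3LYP-D3(BJ)/def2-SVP in the gas phase, in electronic energy, above the separated molecules. The next name comes with two basis sets. With the first of them, the saddle point has a barrier of 3.3 kcal/mol at M06-2X/6-31G(d)//B3LYP-D3(BJ)/def2-SVP in the gas phase, in electronic energy, above the separated molecules. With the second, I get a barrier of 4.7 kcal/mol at M06-2X/6-311+G(d,p)//B3LYP-D3(BJ)/def2-SVP in the gas phase, in electronic energy, above the separated molecules. The final name assigns a barrier of 7.7 kcal/mol at ωB97X-D/def2-TZVP//B3LYP-D3(BJ)/def2-SVP in the gas phase, in electronic energy, above the separated molecules.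

Now the reaction energies, in the same order. I begin again with the geometry's own level, and the step has a -33.3 kcal/mol reaction energy at B3LYP-D3(BJ)/def2-SVP in the gas phase, in electronic energy, between the separate, relaxed molecules of the two sides. The first single point gives a -21.7 kcal/mol reaction energy at B3LYP/6-31G(d)//B3LYP-D3(BJ)/def2-SVP in the gas phase, in electronic energy, between the separate, relaxed molecules of the two sides. The next two give a -38.1 kcal/mol reaction energy at M06-2X/6-31G(d)//B3LYP-D3(BJ)/def2-SVP in the gas phase, in electronic energy, between the separate, relaxed molecules of the two sides and a -35.2 kcal/mol reaction energy at M06-2X/6-311+G(d,p)//B3LYP-D3(BJ)/def2-SVP in the gas phase, in electronic energy, between the separate, relaxed molecules of the two sides. The final single point assigns a -34.3 kcal/mol reaction energy at ωB97X-D/def2-TZVP//B3LYP-D3(BJ)/def2-SVP in the gas phase, in electronic energy, between the separate, relaxed molecules of the two sides.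

I return to the barrier and set each single point against the geometry's own level. I take the levels in the same order. In electronic energy in the gas phase, the change from B3LYP-D3(BJ)/def2-SVP to B3LYP/6-31G(d)//B3LYP-D3(BJ)/def2-SVP raises the barrier, counted from the separated molecules, by 10.1 kcal/mol. On to the next name, with its first basis set: in electronic energy in the gas phase, the change from B3LYP-D3(BJ)/def2-SVP to M06-2X/6-31G(d)//B3LYP-D3(BJ)/def2-SVP moves the barrier, counted from the separated molecules, by 0.0 kcal/mol: the two values count as about the same. Now its second basis set: in electronic energy in the gas phase, the change from B3LYP-D3(BJ)/def2-SVP to M06-2X/6-311+G(d,p)//B3LYP-D3(BJ)/def2-SVP raises the barrier, counted from the separated molecules, by 1.4 kcal/mol. I finish with the final name: in electronic energy in the gas phase, the change from B3LYP-D3(BJ)/def2-SVP to ωB97X-D/def2-TZVP//B3LYP-D3(BJ)/def2-SVP raises the barrier, counted from the separated molecules, by 4.4 kcal/mol.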